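Notes to self: one sulfonyl azide, one alkyne, two ways to join them. Both paths start from the same pair, `CS(=O)(=O)[N:5]=[N+:7]=[N-:1]` and `COC[C:8]#[CH:3]`. In the azide, N5 carries the methylsulfonyl group, N7 is the central nitrogen with the formal plus charge, and N1 is the terminal nitrogen with the formal minus charge. In the alkyne, C8 carries the methoxymethyl group and C3 carries the terminal hydrogen. Two new bonds form on each path, and no bond is drawn as breaking. Each product is a five-membered ring of three nitrogens and two carbons, with the sulfonyl group still on its nitrogen and the methoxymethyl group still on its carbon.

The fork lies in which nitrogen meets which carbon. N5 and N1 are the two ends of the azide chain, and C8 and C3 are the two ends of the triple bond, so two pairings exist. On the path named substituted carbon at substituted nitrogen, drawn as `CS(=O)(=O)[N:5]=[N+:7]=[N-:1].COC[C:8]#[CH:3]>>COC[c:8]1[n:5](S(C)(=O)=O)[n:7][n:1][cH:3]1`, N5-C8 and N1-C3 are the new bonds, which gives `COCc1cnnn1S(C)(=O)=O`. There the sulfonyl-bearing nitrogen and the methoxymethyl-bearing carbon end up as ring neighbours. On the path named substituted carbon at terminal nitrogen, drawn as `CS(=O)(=O)[N:5]=[N+:7]=[N-:1].COC[C:8]#[CH:3]>>COC[c:8]1[n:1][n:7][n:5](S(C)(=O)=O)[cH:3]1`, the pairing is crossed: N5-C3 and N1-C8 are the new bonds, which gives `COCc1cn(S(C)(=O)=O)nn1`. There the ring carbon with the hydrogen sits next to the sulfonyl-bearing nitrogen.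

One convention for later: by bond order is meant the Wiberg bond order in the IAO basis, at B3LYP-D3(BJ)/def2-SVP.

Open questions, then. How long are the new bonds at each transition state, and how far have they come? How high is each barrier? Which path has the lower one, and by how much? Do the two new bonds of a path keep pace with each other? Do the two products differ in energy?

Take the substituted-nitrogen pairing. The optimised saddle point has 2.20 Å for N5-C8 and 2.13 Å for N1-C3 at the transition state of the substituted carbon at substituted nitrogen path. In terms of bonding, N5-C8 has made 21% of its change in bond order, and N1-C3 has made 25% of its change in bond order.

Now the crossed pairing, with the same four atoms and swapped partners. Its saddle point has 2.18 Å for N5-C3 and 2.19 Å for N1-C8 at the transition state of the substituted carbon at terminal nitrogen path. Here N5-C3 has made 22% of its change in bond order, and N1-C8 has made 22% of its change in bond order.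

With both saddle points in hand, the next question is their height. For the energies, unless something else is named, an energy here is an electronic energy at ωB97M-V/def2-TZVP on geometries from B3LYP-D3(BJ)/def2-SVP in the gas phase and a barrier is counted from the separated molecules. Set side by side in the calculation, from the substituted carbon at substituted nitrogen path to the substituted carbon at terminal nitrogen path the barrier in electronic energy above the separated molecules at ωB97M-V/def2-TZVP//B3LYP-D3(BJ)/def2-SVP in the gas phase goes up by 1.3 kcal/mol, from 17.2 kcal/mol to 18.5 kcal/mol. The substituted carbon at substituted nitrogen path is favoured over the substituted carbon at terminal nitrogen path, of the paths computed.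

Where do the two saddle points differ in shape? Compare the pair of new bonds inside each one. For the substituted-nitrogen pairing, N5-C8 at the transition state of the substituted carbon at substituted nitrogen path, 2.20 Å, is longer than N1-C3, 2.13 Å. In bond order, N1-C3 and N5-C8 are about equally far along at the transition state of the substituted carbon at substituted nitrogen path. For the crossed pairing, N5-C3 at the transition state of the substituted carbon at terminal nitrogen path, 2.18 Å, and N1-C8, 2.19 Å, are about the same. In bond order, at the transition state of the substituted carbon at terminal nitrogen path, N1-C8 and N5-C3 are about equally far along.

Where do these saddle points lie between the two ends of the reaction? The transition state is early in both paths.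

And the product end, the two ring isomers? In the calculation, the reaction energy in electronic energy between the separate, relaxed molecules of the two sides at ωB97M-V/def2-TZVP//B3LYP-D3(BJ)/def2-SVP in the gas phase on the substituted carbon at substituted nitrogen path, -66.8 kcal/mol, and that on the substituted carbon at terminal nitrogen path, -67.3 kcal/mol, are about the same.

Last stop, the two barriers once again: the barrier in electronic energy above the separated molecules at B3LYP-D3(BJ)/def2-SVP in the gas phase on the substituted carbon at terminal nitrogen path, 12.5 kcal/mol, is higher than that on the substituted carbon at substituted nitrogen path, 8.4 kcal/mol.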